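Student: Which bonds change in this nitrile imine, and what can you tell me about the barrier of the step?

Tutor: Begin with the groups at the reacting atoms, which the drawing shows: `C[C:9]([CH3:4])=[C:10](C)[N-:7][N+:2]#[C:5]C(F)(F)F>>C[C:9](=[CH2:4])/[C:10](C)=[N:7]\[N:2]=[CH:5]\C(F)(F)F`. As drawn, from left to right, this step is a [1,6] shift of hydrogen from a methyl group, cis to the dipole on the far carbon of the vinyl group, to the nitrile carbon of an N-vinyl nitrile imine, giving an azine. This shift is one of two rival steps of this nitrile imine, and this calculation does not show it to beat the other, ring closure to a 4H-pyrazole.

Take the reactant atom by atom. C5 carries a trifluoromethyl group and is triply bonded to N2, which bears a formal positive charge. N7, the neighbour of N2, bears a formal negative charge and is joined to C10. C10 carries a methyl group and is double-bonded to C9. C9 carries two methyl groups, and C4 is the carbon of one of them, the one holding H4.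

The step breaks H4-C4 and forms H4-C5, as H4 passes from C4 to C5. C4-C9 rises to a double bond, which leaves C4 as a methylene end. C9-C10 drops to a single bond, and C10-N7 rises to a double bond. The azine is neutral at every atom as drawn: N2 and C5 are joined by a double bond there, and C5 carries the former H4 beside its trifluoromethyl group.

All barriers rest on electronic energies from B3LYP-D3(BJ)/def2-SVP; a barrier is counted from the reactant at its lowest located minimum; the structures are the gas-phase ones throughout, and a solvent model is laid on them in single-point calculations. In the gas phase this step's barrier is 24.4 kcal/mol; in a conductor-like polarizable continuum model of toluene it is 24.1 kcal/mol; that makes a shift of -0.3 kcal/mol. In the class as counted, 99 steps, eight of ten shifts lie from -0.5 kcal/mol to -0.1 kcal/mol, around a median of -0.3 kcal/mol; this step, itself counted, lies within that span. Where a further step of this class comes in, the barrier in the gas phase less 0.3 kcal/mol serves as the estimate of the one in the conductor-like model of toluene; that estimate has a margin of 0.2 kcal/mol, the farthest that the span runs from its median; no error of a continuum model is in that margin, only the spread of the shift; at 0.2 kcal/mol the margin is over half of the median's 0.3 kcal/mol: the rule says which way the barrier shifts rather than how far. For the step at hand, 24.4 kcal/mol less 0.3 kcal/mol gives 24.1 kcal/mol, the very value computed in the conductor-like model of toluene, to the tenth; without the 0.3 kcal/mol of the rule the gap is 0.3 kcal/mol.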